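`O=[C:5]=[CH:3]/[CH:7]=[C:6](/OC(F)(F)F)[CH:2]=[CH2:8]`

Which bonds have to be made and which have to be broken among C5, C3, C7, C6, C2 and C8? The reaction as drawn holds the answer: `O=[C:5]=[CH:3]/[CH:7]=[C:6](/OC(F)(F)F)[CH:2]=[CH2:8]>>O=[C:5]1[CH2:8][CH:2]=[C:6](OC(F)(F)F)[CH:7]=[CH:3]1`.

As drawn, from left to right, this step is a six-electron ring closure of a dienylketene to a cyclohexa-2,4-dienone.

What is the reactant? The open chain of `[CH2:8]=[CH:2]/[C:6](=[CH:7]\[CH:3]=[C:5]=O)OC(F)(F)F` holds six carbon atoms. At one end, C5 carries the oxygen by a double bond and is joined to C3 by another double bond: this is the ketene unit. C3 bears one hydrogen and is linked by a single bond to C7. C7 bears one hydrogen and is joined by a double bond to C6. C6 bears the trifluoromethoxy group and is linked by a single bond to C2. C2 bears one hydrogen and is joined by a double bond to C8, the methylene end of the chain.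

Which bond is new? C5-C8 forms, and it joins the two ends of the chain. No bond breaks outright.

Which bonds change their order? C5-C3 drops to a single bond, C7-C6 drops to a single bond, and C2-C8 drops to a single bond. In the same step, C3-C7 rises to a double bond and C6-C2 rises to a double bond.

Do the hydrogens or the substituent change their places? Each carbon keeps what it bears: one hydrogen each on C3, C7 and C2, two on C8, and none on C5. The trifluoromethoxy group remains on C6, and the double bond from C5 to its oxygen remains as drawn.

What is new in the product? The product `O=[C:5]1[CH:3]=[CH:7][C:6](OC(F)(F)F)=[CH:2][CH2:8]1` has a six-membered ring of carbon atoms. In this ring, C5 is a ketone carbon bonded to C3 and C8, and C8 is a ring methylene.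

In this class one molecule passes through the saddle point; level, geometries and harmonic frequencies: B3LYP-D3(BJ)/def2-SVP; an ideal gas, 298.15 K, 1 atm; barriers count from the reactant at its lowest located minimum.

A Gibbs free energy of activation adds to the electronic barrier the changes in zero-point energy, thermal enthalpy and, times minus the temperature, entropy.

The barrier goes from 11.7 kcal/mol in electronic energy to 12.6 kcal/mol in free energy: by +0.9 kcal/mol.

The entropy term alone comes to +1.9 kcal/mol: a single molecule keeps its translation and nearly all its rotation on the way to the saddle point.

66 reactions of the class are counted: their median correction is +1.3 kcal/mol, and four of five run from +0.7 kcal/mol to +2.1 kcal/mol; here it lies inside that range.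

What to try on a further reaction of the class: add 1.3 kcal/mol, allow a margin of 0.8 kcal/mol; at least four cases in five stayed inside that.

Here: 13.0 kcal/mol by the sum, 12.6 kcal/mol by the calculation: 0.4 kcal/mol apart, inside the margin.

How often such an estimate holds was counted on some computed cases of the class; for further cases it may hold less often.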